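Study notes, structures before numbers. In `C1N(CCC(=C(c2ccccc2)c2ccccc2)C1)[C@@H](C(NCc1ccccc1Cl)=O)C[C@H:9](C)O.c12c(C(=O)[N:2]([O:4])C1=O)cccc2>>c1(C(=C2CCN([C@@H](C(NCc3ccccc3Cl)=O)C[C:9](C)O)CC2)c2ccccc2)ccccc1.O=C1[N:2]([OH:4])C(c2ccccc12)=O`, C9 carries a hydroxyl group, a methyl group, a methylene group and H9, and O4 sits on N2, which is bonded to two carbonyl carbons of the phthalimide ring. On the left H9 is on C9 and on the right it is on O4, so C9-H9 breaks and H9-O4 forms. The drawing shows a hydrogen atom transfer to the phthalimide N-oxyl radical.

The forecaster had the drawings, the bonds that change, the method and the questions, but no number. The forecaster reasoned that the step should be roughly thermoneutral or slightly uphill. It argued that the lone pair on the hydroxyl oxygen should stabilise the developing radical at C9. It also expected a polar match between the oxyl and the carbinol hydrogen, and that match should keep the barrier down. The forecaster thought the two partners would lose some mutual attraction in reorganising for the transition state, and it expected that loss to raise the barrier. For a slightly uphill transfer it expected a slightly late transition state. The forecaster reasoned that the forming bond should be the shorter of the two, since bonds to oxygen should be intrinsically shorter than bonds to carbon.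

Now the saddle point itself. The optimised structure has 1.35 Å for H9-O4 and 1.25 Å for C9-H9 in the transition structure. On the forming bond, the guess of 1.21 Å for H9-O4 came out 0.14 Å too short. The guess of 1.30 Å for C9-H9 was 0.05 Å too long. To put those two lengths in context, the calculation yields C9-H9 of length 1.11 Å at the path's start and an H9-O4 distance of 1.00 Å in the path's last minimum. N2-O4 belongs in these notes as well, with N2-O4 measuring 1.25 Å at the path's start, an N2-O4 distance of 1.32 Å in the transition structure and an N2-O4 distance of 1.36 Å in the path's last minimum.

What is the barrier, and where does the step finish? Barriers count from the complex of the two partners, in gas-phase electronic energy. OrbMol v2 (a neural network potential) produced both geometries and energies. The potential was built to copy ωB97M-V with def2-TZVPD. A small network taught on similar steps at the potential's target DFT level corrected the electronic energies. Here the step has a barrier that comes to 15.8 kcal/mol. As for the height, the blind guess of 13.0 kcal/mol for the barrier turned out 2.8 kcal/mol too low. Next comes a reaction energy of 5.1 kcal/mol from start to end of the path, the products staying together as one complex. One arrangement and conformer of the partners was followed, and a lower one may exist. Electronic energies hold no zero-point energy, and a hydrogen moves in this step.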